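`Cl[C:3]1=[CH:9][C@H:8]2CC[C@@H:1]1[C:2]2=[O:6]`

The bonds at stake are C8-C2 and C1-C2 in `Cl[C:3]1=[CH:9][C@H:8]2CC[C@@H:1]1[C:2]2=[O:6]>>[O+:6]#[C-:2].Cl[C:3]1=[CH:1]CC[CH:8]=[CH:9]1`. As drawn, from left to right, this step is a cheletropic loss of carbon monoxide from a cyclic ketone to a diene. The reactant is a bicyclic ketone: a six-membered carbon ring of C1, C3, C9, C8 and two methylene carbons, spanned by the carbonyl carbon C2, which links C1 and C8. The product side holds two molecules: carbon monoxide, made of C2 and O6 with a formal negative charge on C2 and a formal positive charge on O6, and a chlorinated six-membered ring with two carbon-carbon double bonds. C8-C2 and C1-C2 break, and no new bond joins atoms that were apart. C9-C3 drops to a single bond, C8-C9 rises to a double bond, and C3-C1 rises to a double bond. C2-O6 is drawn double in the ketone and triple in carbon monoxide. C1 and C8 each carry one hydrogen. Chlorine stands on C3, the neighbour of C1; C9, the neighbour of C8, carries hydrogen. Each reaction energy is taken between the separate, relaxed molecules of the two sides; only the level of the energy changes: the geometries are those of B3LYP-D3(BJ)/def2-SVP; electronic energies in the gas phase are used throughout. From M06-2X/def2-TZVP to ωB97M-V/def2-TZVP this step's reaction energy goes from 4.2 kcal/mol to 6.4 kcal/mol: the reaction energy shifts by +2.2 kcal/mol. Among the 454 steps counted for this class, the shift has a median of +1.8 kcal/mol, eight of ten from +1.0 kcal/mol to +2.6 kcal/mol; this step, one of those counted, lies inside that span. Given a further step of the class, add 1.8 kcal/mol to the value at M06-2X/def2-TZVP, and the result estimates its reaction energy at ωB97M-V/def2-TZVP; the margin is 0.8 kcal/mol (how far the span above reaches from its median); what the margin covers is the shift's spread among the counted steps, not the error of either level. Applied to this step, the rule turns 4.2 kcal/mol into 6.0 kcal/mol (plus 1.8 kcal/mol); the calculation at ωB97M-V/def2-TZVP has 6.4 kcal/mol; the difference, 0.4 kcal/mol, is inside the margin.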